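`CC(=O)O/[CH:9]=[CH:2]\[CH:7]=[CH2:6].CC(=O)[C:8]#[CH:4]`

The forecaster thought first of the ester oxygen on C9 and the ketone on C8. The step as drawn is `CC(=O)O/[CH:9]=[CH:2]\[CH:7]=[CH2:6].CC(=O)[C:8]#[CH:4]>>CC(=O)O[C@H:9]1[CH:2]=[CH:7][CH2:6][C:8](C(C)=O)=[CH:4]1`. The step drawn here, read from left to right, is a Diels-Alder reaction with an alkyne as the dienophile. Turning an acyl group about its bond to the alkyne carbon can give more than one saddle point, and only one of them is given here, so its barrier is not shown to be the lowest; in a check of twelve reactions of ester and ketone alkynes (b3lyp-d3bj with def2-svp, three starts each, one group turned) two or three were found, the next about as high as the lowest on ten. Partner A is `[CH2:6]=[CH:7]/[CH:2]=[CH:9]\OC(C)=O`, which bears C2, C6, C7 and C9, and partner B is `[CH:4]#[C:8]C(C)=O`, which bears C4 and C8.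

Read the drawing from left to right. In partner A, C9 and C2 share one double bond, C7 and C6 share the other, and a single bond joins C2 to C7. In partner B, a triple bond joins C4 to C8, C4 carries a hydrogen, and C8 carries the ketone group. Two bonds must form, C6-C8 and C9-C4, and a six-membered ring closes. C2-C9 drops to a single bond, C6-C7 drops to a single bond, C7-C2 rises to a double bond, and C8-C4 drops to a double bond. In the product the ester stays on C9, the ketone stays on C8, and C6 ends up as a methylene group in the ring.

The forecaster reasoned that the oxygen on C9 should feed electrons into the diene and that the ketone on C8 should draw them out of the alkyne. It mistook C9 for the more nucleophilic end of the diene, which with the oxygen on C9 is the far end, C6, and it reasoned that C4 should be the more electrophilic end of the alkyne. The forecaster expected two unequal forming bonds at the transition state, with C9-C4 the shorter and C6-C8 the longer. The forecaster thought that an alkyne should cost more than an alkene, and that the push and pull, which it took to be matched, should bring the barrier back down. The forecaster judged that the transition state should stand midway along the path.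

Now to the calculation, where a saddle point appears with a single imaginary frequency of 493i cm-1, and along the path the bonds change in one stage. A chemist who makes these rings wants to see the new bonds straight away. The optimised structure has C9-C4 measuring 2.10 Å at the transition state. The forecast of 2.10 Å for C9-C4 turned out exactly right, which counts as a hit. Turning to the second new bond, the structure has C6-C8 measuring 2.41 Å. The forecast of 2.40 Å for C6-C8 turned out 0.01 Å too short, which counts as a hit. For scale, the finished ring has C9-C4 measuring 1.50 Å at the product end of the path and C6-C8 measuring 1.51 Å. What moves as the molecule crosses the saddle point? C9-C4 makes up 66% of the stretching of the two forming bonds in the imaginary mode, and C6-C8 makes up 34% of the stretching of the two forming bonds in the imaginary mode.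

Lengths are one measure of bonding, and there is another. By bond order is meant the Wiberg bond order in the IAO basis, by charge the IAO charge, at B3LYP-D3(BJ)/def2-SVP. The saddle point carries C9-C4 with a bond order of 0.40 at the transition state and C6-C8 with a bond order of 0.25. The old chain of partner A has C2-C9 with a bond order of 1.41, C7-C2 with a bond order of 1.37 and C6-C7 with a bond order of 1.56. The old alkyne link stands as C8-C4 with a bond order of 2.41. How far have the new bonds come? C9-C4 has covered 39% of the way to its product bond order, and C6-C8 has covered 25% of the way to its product bond order. The two forming bonds have made 32% of their change in bond order on average. The blind forecast that the transition state would be central does not hold: the transition state is early.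

Charge passes between the partners as well. Partner A has given up 0.13 e of charge at the transition state, and partner B has taken up 0.13 e of charge at the transition state. The separate molecules have the HOMO of partner A at -6.2 eV at B3LYP-D3(BJ)/def2-SVP and the LUMO of partner B at -1.8 eV at B3LYP-D3(BJ)/def2-SVP. Across the pair, the gap from the HOMO of partner A to the LUMO of partner B at B3LYP-D3(BJ)/def2-SVP, 4.4 eV, is smaller than the gap from the HOMO of partner B to the LUMO of partner A at B3LYP-D3(BJ)/def2-SVP, 6.2 eV.

That leaves the energy, the figure a chemist planning this reaction looks for. Energies are given in free energy (low modes after Grimme, 1 atm) at ωB97M-V/def2-TZVP//B3LYP-D3(BJ)/def2-SVP in the gas phase and a barrier is counted from the separated molecules, unless something else is named. Getting the partners into shape has a cost, and the electronic distortion energy of partner A at B3LYP-D3(BJ)/def2-SVP in the gas phase, 21.7 kcal/mol, is larger than that of partner B, 12.3 kcal/mol. Their contact at the saddle point brings an electronic interaction energy of -20.0 kcal/mol between the two distorted partners at the transition state at B3LYP-D3(BJ)/def2-SVP in the gas phase. For the whole step the calculation has a reaction energy of -48.2 kcal/mol in free energy (low modes after Grimme, 1 atm) between the separate, relaxed molecules of the two sides at ωB97M-V/def2-TZVP//B3LYP-D3(BJ)/def2-SVP in the gas phase. The climb itself comes first as a 14.1 kcal/mol barrier in electronic energy above the separated molecules at B3LYP-D3(BJ)/def2-SVP in the gas phase. In free energy the climb comes out as a 36.6 kcal/mol barrier in free energy (low modes after Grimme, 1 atm) above the separated molecules at ωB97M-V/def2-TZVP//B3LYP-D3(BJ)/def2-SVP in the gas phase. The blind forecast of 27.5 kcal/mol for the barrier in free energy (low modes after Grimme, 1 atm) above the separated molecules at ωB97M-V/def2-TZVP//B3LYP-D3(BJ)/def2-SVP in the gas phase turned out 9.1 kcal/mol too low.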